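`NN/[C:7](=[CH:2]/N)[NH2:8].N[CH:3]=[CH2:5]`

Let us start with what sits where on the board. C7 carries the hydrazino group and the nitrogen N8, and it is double-bonded to C2. C2 carries an amino group and one hydrogen. N8 carries two hydrogens, and we label one of them H8. On the other molecule, C3 carries an amino group and is double-bonded to C5, a methylene end. Here is the step as drawn: `NN/[C:7](=[CH:2]/N)[NH2:8].N[CH:3]=[CH2:5]>>[H]/[N:8]=[C:7](/NN)[CH:2](N)[CH:3](N)[CH3:5]`

Now we read across the arrow. Two bonds form, C5-H8 and C2-C3, and one breaks, N8-H8. C7-N8 gains double-bond character, while C2-C7 and C3-C5 each drop to a single bond. The hydrazino group stays on C7, and each amino group stays on its carbon. N8 keeps one hydrogen, and C5 becomes a methyl group. Going round from C5 through H8, N8, C7, C2 and C3, we count a ring of six atoms at the transition state.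

What would we expect from these structures alone? The forecaster reasoned that C2 should be a strongly nucleophilic carbon and that C5 should be the nucleophilic carbon of the other molecule. The forecaster argued that making C2-C3 at the outset would pair two electron-rich carbons. Delivering H8 to C5 should turn C3 into a good electrophile for C2. So the forecaster expected N8-H8 to change before C2-C3. The forecaster concluded that this gap would be wide enough for the path to run in two stages. The forecaster reasoned that N8-H8 was only moderately acidic and that the alkene had no activating group, which should push the barrier up; the nitrogens on C7 and the amino group on C3 should hold it down. The forecaster judged that the transition state would be central.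

Now we need our conventions on the board. The level is B3LYP-D3(BJ)/def2-SVP in the gas phase and the energies are given in electronic energy, unless something else is named; a barrier is counted from the complex of the two partners. The bond orders are of Wiberg's kind, in the IAO basis and the charges are IAO charges.

Let us mark a point near the reactant end of the stretch, where we read three distances: C5-H8, C2-C3 and N8-H8. 2% into the stretch of the path in which the bonds change, the electronic energy at B3LYP-D3(BJ)/def2-SVP in the gas phase stands at 10.4 kcal/mol above the complex of the two partners; C5-H8 is 1.88 Å long (bond order 0.08), C2-C3 is 2.84 Å long (0.03), N8-H8 is 1.05 Å long (0.81).

Where along this stretch does the summit of the climb lie? The transition state lies at 22% of the stretch of the path in which the bonds change. How high is that summit? The calculation puts it at a 26.6 kcal/mol barrier in electronic energy above the complex of the two partners at B3LYP-D3(BJ)/def2-SVP in the gas phase. Right beside it we write a 34.2 kcal/mol barrier in electronic energy above the complex of the two partners at ωB97M-V/def2-TZVP//B3LYP-D3(BJ)/def2-SVP in the gas phase. The blind forecast of 30.0 kcal/mol for the barrier in electronic energy above the complex of the two partners at B3LYP-D3(BJ)/def2-SVP in the gas phase came out 3.4 kcal/mol too high.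

Let us stay at the saddle for a moment and ask about its position. The blind forecast that the transition state would be central holds: judged by how far the bond changes have come, the transition state is central. How do the three bonds stand against one another there? At the transition state, C2-C3 is less advanced than N8-H8, and N8-H8 and C5-H8 are about equally far along at the transition state.

Now we leave the saddle and take the whole stretch, bond by bond. What is the sequence? The blind forecast that N8-H8 would change before C2-C3 along the path holds: along the path N8-H8 changes before C2-C3. We can add the third bond to that account: along the path N8-H8 and C5-H8 change together, and along the path C5-H8 changes before C2-C3. Where does each bond reach its midpoint? N8-H8 is half changed at 19% of the stretch of the path in which the bonds change; C5-H8 is half changed at 20% of that stretch; C2-C3 is half changed at 57% of that stretch.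

How many stages does the path have? The blind forecast that the path would run in two stages does not hold: the path has a single stage.

We mark one more point on the board, at the far end of the stretch, and read the same three distances there. 99% into the stretch of the path in which the bonds change, the electronic energy at B3LYP-D3(BJ)/def2-SVP in the gas phase stands at 9.0 kcal/mol below the complex of the two partners; C5-H8 is 1.10 Å long (bond order 0.94), C2-C3 is 1.75 Å long (0.84), N8-H8 is 2.20 Å long (0.02). At 99% of that stretch the path is not yet at its end: the energy there lies 17.6 kcal/mol above the minimum at the product end of the path. The calculation gives a reaction energy of -26.6 kcal/mol in electronic energy between the minima at the two ends of the path at B3LYP-D3(BJ)/def2-SVP in the gas phase.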